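Which groups sit on the reacting atoms? Here is the reaction as drawn, `N[C:5]1=[C:3](O)C[C:9](=O)[NH:1]1>>[H]/[N:1]=[C:5](\N)[C:3]1(O)C[C:9]1=O`: C5 bears an amino group, C3 a hydroxyl group, C9 a carbonyl oxygen and N1 a hydrogen. A class here gathers steps in which the same bonds change; in this step a carbon-carbon bond forms, a carbon-nitrogen bond breaks, a carbon-nitrogen single bond becomes a double bond and a carbon-carbon double bond becomes a single bond; its fellow members are steps that start from one molecule, from two public data sets, recomputed here. The sorting looks at the changing bonds and at which of them share an atom, at nothing beyond in the molecule; the members hold up to 10 non-hydrogen atoms.

What do you have at the start? You have a five-membered ring that runs from N1 to C5, on to C3, through a methylene carbon to C9, and back to N1. It is a cyclic amide: N1-C9 is the amide bond. C5 and C3 share the one carbon-carbon double bond of the ring. The methylene carbon is bonded to both C3 and C9, and in the reactant those two atoms have no bond to each other.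

Which bonds change? C9-C3 forms across the ring. N1-C9 breaks, so the amide bond is lost and the five-membered ring opens. N1-C5 rises to a double bond, and C3-C5 drops to a single bond. At the saddle point, the reacting atoms N1, C9, C3 and C5 form a ring of four atoms.

What is new in the product? It has a three-membered ring of C3, C9 and the methylene carbon. C9 is now a ring ketone carbon, C3 bears its hydroxyl group and C5 as a substituent, and C5 holds the amino group and a double bond to N1, which carries its hydrogen outside the ring.

One level throughout, B3LYP-D3(BJ)/def2-SVP, geometries and harmonic frequencies included; 298.15 K, an ideal gas at 1 atm; in this class one molecule passes through the saddle point; each barrier is taken from the minimum at the reactant end of the path. Three terms lead from the electronic barrier to the free energy of activation: zero-point energy, thermal enthalpy, and minus the temperature times the entropy, each as a change. This step's barrier goes from 62.9 kcal/mol in electronic energy to 60.2 kcal/mol in free energy: by -2.7 kcal/mol. Taken alone the entropy term amounts to -0.3 kcal/mol; with one molecule, translation is kept and rotation nearly so, and what changes is vibration. Over 194 counted steps of the class: a median correction of -1.7 kcal/mol, -3.4 kcal/mol to -0.6 kcal/mol for four in five; this step's correction lies inside that range. Taking 1.7 kcal/mol off the electronic barrier of each of these steps gave the one in free energy to within 1.7 kcal/mol in at least four cases in five: the margin to keep. For this step the median correction gives 61.2 kcal/mol, the computed barrier 60.2 kcal/mol: a gap of 1.0 kcal/mol, inside the margin.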